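We write the step across the board and look at it as the forecaster did: `Clc1cccc([C@@H:2]([CH:8]=[CH2:4])[O:5][C:9](C(Cl)(Cl)Cl)=[NH:6])c1>>Clc1cccc(/[CH:2]=[CH:8]/[CH2:4][NH:6][C:9](C(Cl)(Cl)Cl)=[O:5])c1`. The forecaster thought at once of the chlorinated aryl ring on C2, and it reasoned that this group would matter most. The breaking carbon-oxygen bond would be benzylic, so the ring should support partial positive charge at C2. The new double bond to C8 should also come into conjugation with that ring. The forecaster concluded that both effects would loosen the transition state toward an ionic-like character. It argued that the trichloromethyl group on C9 would pull electron density from N6, so the new bond to C4 should not be far advanced. The forecaster expected O5-C2 to be rather long at the saddle point, and it expected N6-C4 to be long as well, with the two distances close to each other. It reasoned that the benzylic bond and the gain in conjugation should trim the intrinsic barrier of this kind of rearrangement. The forecaster judged that the transition state would stand roughly midway along the path.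

The step drawn here, read from left to right, is a [3,3]-sigmatropic rearrangement of an allylic imidate to an amide (the Overman type). The drawing tells us what must change. N6-C4 forms and O5-C2 breaks, C9-O5 rises to a double bond and N6-C9 drops to a single bond, while C2-C8 rises to a double bond and C8-C4 drops to a single bond.

Now we turn to the calculation, and we begin with geometry. At the saddle point the atoms O5, C9, N6, C4, C8 and C2 form a ring of six atoms, arranged as a chair.

We take the breaking bond now. The calculation starts it with O5-C2 measuring 1.44 Å at the reactant end of the path. Next comes O5-C2 measuring 2.01 Å at the transition state. The forecast of 2.15 Å for O5-C2 is 0.14 Å longer than the calculated value and counts as a hit.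

Let us go to the other end of the path for the new bond, which finishes with N6-C4 measuring 1.45 Å at the product end of the path. The value that concerns us on the board is N6-C4 measuring 2.38 Å at the transition state. The forecast of 2.20 Å for N6-C4 is 0.18 Å shorter than the calculated value. The O5-C2 and N6-C4 distances at the saddle point lie further apart than the forecaster expected.

Distances are one view of the ring, and bonding is another. For the bonding, bond orders are Wiberg bond orders in the IAO basis and charges are IAO charges, at B3LYP-D3(BJ)/def2-SVP. The optimised structure has an N6-C4 bond order of 0.21 at the transition state and an O5-C2 bond order of 0.34. Around the rest of the ring we write down a C9-O5 bond order of 1.36 and an N6-C9 bond order of 1.61, and then a C2-C8 bond order of 1.31 and a C8-C4 bond order of 1.62.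

We can put these on a common scale. N6-C4 has covered 21% of the way to its product bond order, and O5-C2 has covered 62% of the way to its product bond order. The two forming and breaking bonds have made 41% of their change in bond order on average. Beside that we note a synchronicity of 0.51 at the transition state. The blind forecast that the transition state would be central holds: the saddle point is central. The path runs in one stage, and along the path O5-C2 changes before N6-C4.

We also look at the motion across the saddle point, which appears as a single imaginary frequency of 300i cm-1. In that motion, N6-C4 makes up 54% of the stretching of the two forming and breaking bonds in the imaginary mode, and O5-C2 makes up 46% of the stretching of the two forming and breaking bonds in the imaginary mode.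

For the charges we compare each atom with itself. The calculation places -0.33 e on O5 at the reactant end of the path and -0.45 e on O5 at the transition state. At the alkene end of the ring we write -0.27 e on C4 at the reactant end of the path and -0.16 e on C4 at the transition state.

That leaves the energy, the last thing on our board. Barriers are counted from the reactant at its lowest located minimum; unless something else is named they are given in electronic energy, in the gas phase, at ωB97M-V/def2-TZVP//B3LYP-D3(BJ)/def2-SVP. The balance between the two sides of the step is a -18.9 kcal/mol reaction energy in electronic energy between the separate, relaxed molecules of the two sides at ωB97M-V/def2-TZVP//B3LYP-D3(BJ)/def2-SVP in the gas phase. To get there the molecule must pass a barrier in electronic energy above the reactant at its lowest located minimum at ωB97M-V/def2-TZVP//B3LYP-D3(BJ)/def2-SVP in the gas phase that comes to 33.4 kcal/mol. The blind forecast of 25.0 kcal/mol for the barrier in electronic energy above the reactant at its lowest located minimum at ωB97M-V/def2-TZVP//B3LYP-D3(BJ)/def2-SVP in the gas phase lies 8.4 kcal/mol under the calculated value.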